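What is the barrier of the step `C[C:3](C)(/[CH:8]=[CH:7]/c1cccc(C#N)c1)[O:9][C:4]#[N:6]>>C[C:3](C)=[CH:8][C@@H:7](c1cccc(C#N)c1)[N:6]=[C:4]=[O:9]`, how long are its two changing bonds at the transition state, and how far along does that transition state stand?

The forecaster could see the structures, the bonds that change, the level and the medium, and it could see no number of the calculation: no energy, no length, no bond order and no charge. The answer therefore starts from the drawing.

In the reactant, C3 carries two methyl groups, the oxygen O9 and the alkene carbon C8. O9 is joined to C4, and C4 is triple-bonded to the terminal nitrogen N6. C8 is double-bonded to C7, and C7 carries a benzene ring with a cyano group in the meta position. In the product, N6 sits on C7, C7 is a stereocentre as drawn, and C3 with its two methyl groups ends a double bond to C8. The new bond N6-C7 forms and O9-C3 breaks. C8-C7 drops to a single bond, while C3-C8 rises to a double bond. The triple bond N6-C4 becomes a double bond, and C4-O9 rises to a double bond, which leaves the isocyanate group on C7. The reacting atoms O9, C4, N6, C7, C8 and C3 form a ring of six atoms at the transition state.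

As drawn, from left to right, this step is a [3,3]-sigmatropic rearrangement of an allylic cyanate or thiocyanate to an isocyanate or isothiocyanate.

The forecaster reasoned that the tertiary centre C3 should carry partial positive charge. It expected the breaking side of the transition state to be loose and the barrier to be lowered. The forecaster thought that the ring on C7 should delocalize any radical or cationic character there. The forecaster argued that the step should be strongly downhill, since the isocyanate should be far more stable than the cyanate and the alkene should gain substitution. It inferred that the transition state should lie on the reactant side with both partial bonds long. The forecaster concluded that the transition state should be early. It expected the forming N6-C7 distance to be long and the breaking O9-C3 distance to be slightly shorter than that.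

For the calculated values, energies are given in electronic energy at ωB97M-V/def2-TZVP//B3LYP-D3(BJ)/def2-SVP in the gas phase and a barrier is counted from the reactant at its lowest located minimum, unless something else is named. The climb from the reactant is a barrier that comes to 15.0 kcal/mol above the reactant at its lowest located minimum, in electronic energy at ωB97M-V/def2-TZVP//B3LYP-D3(BJ)/def2-SVP in the gas phase. The blind forecast of 19.0 kcal/mol for the barrier in electronic energy above the reactant at its lowest located minimum at ωB97M-V/def2-TZVP//B3LYP-D3(BJ)/def2-SVP in the gas phase lies 4.0 kcal/mol over the calculated value. Across the whole step the calculation has a -21.3 kcal/mol reaction energy between the reactant and the product, each at its lowest located minimum, in electronic energy at ωB97M-V/def2-TZVP//B3LYP-D3(BJ)/def2-SVP in the gas phase.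

The geometry comes next, with the forming bond. The optimised structures have an N6-C7 distance of 1.45 Å at the product end of the path and an N6-C7 distance of 2.56 Å at the transition state. The forecast of 2.25 Å for N6-C7 is 0.31 Å shorter than the calculated value. The breaking bond starts from an O9-C3 distance of 1.51 Å at the reactant end of the path and reaches an O9-C3 distance of 2.19 Å at the transition state. The forecast of 2.15 Å for O9-C3 is 0.04 Å shorter than the calculated value and counts as a hit.

How far each bond has changed needs a measure of its own: the bond orders are of Wiberg's kind, in the IAO basis and the charges are IAO charges, at B3LYP-D3(BJ)/def2-SVP. The two bonds in question stand at N6-C7 with a bond order of 0.13 at the transition state and O9-C3 with a bond order of 0.23. On the cyanate side of the ring the calculation has C4-O9 with a bond order of 1.53 and N6-C4 with a bond order of 2.38. The allyl part of the ring shows C3-C8 with a bond order of 1.36 and C8-C7 with a bond order of 1.52.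

The charges go with these bond orders, atom by atom. The nitrogen carries -0.33 e on N6 at the reactant end of the path and -0.45 e on N6 at the transition state. The oxygen carries -0.31 e on O9 at the reactant end of the path and -0.43 e on O9 at the transition state. The tertiary carbon has 0.24 e on C3 at the reactant end of the path and 0.21 e on C3 at the transition state. The alkene end that receives the nitrogen has -0.11 e on C7 at the reactant end of the path and -0.02 e on C7 at the transition state.

The last question is the position of the saddle point along the path. N6-C7 has covered 14% of the way to its product bond order, and O9-C3 has covered 71% of the way to its product bond order. At the transition state, O9-C3 is further along than N6-C7. The two forming and breaking bonds have made 43% of their change in bond order on average at the transition state. On the look of the saddle point, the blind forecast that the transition state would be early does not hold: this is a central transition state.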